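`CN(C)C(=O)c1cc[c:7](-[c:3]2[n:4][o:5][c:6](=O)[o:8]2)cn1`

The reacting atoms lie in a five-membered ring and at the pyridine carbon that carries it. C7, a carbon of the pyridine ring, bears C3 of the five-membered ring, and each of the two ring neighbours of C7 carries hydrogen. Across the pyridine ring from C7 stands the carbon bearing the dimethylamide group, and that carbon is bonded to the ring nitrogen. The five-membered ring runs from C3 through N4, O5, C6 and O8 back to C3. In it, C3 is double-bonded to N4, and C6 bears a carbonyl oxygen and is bonded to both O5 and O8. The reaction as drawn is `CN(C)C(=O)c1cc[c:7](-[c:3]2[n:4][o:5][c:6](=O)[o:8]2)cn1>>CN(C)C(=O)c1cc[c:7]([N:4]=[C:3]=[O:8])cn1.O=[C:6]=[O:5]`. Three bonds break and one forms. The five-membered ring opens where N4-O5 breaks and where C6-O8 breaks. C7-C3 breaks and the new bond C7-N4 forms, which moves the pyridine carbon from C3 onto the nitrogen. The organic product is an isocyanate: C7 now bears N4, N4 is double-bonded to C3, and C3-O8 rises to a double bond. O5-C6 rises to a double bond as well, and C6 departs with O5 and its carbonyl oxygen as carbon dioxide.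

The numbers of 50 reactions of our own computing, each, as drawn, a loss of carbon dioxide from a dioxazolone to an isocyanate (the Lossen type), stand together on a card (a summary in numbers, counted over reactions of one class) of this reaction's class; these reactions all start from a 1,4,2-dioxazol-5-one whose position 3 bears a pyridin-3-yl ring with a group at its own position 6. Electronic energies throughout, at ωB97M-V/def2-TZVP//B3LYP-D3(BJ)/def2-SVP in the gas phase; barriers are measured from the minimum at the reactant end of the path. Half of the card's barriers lie under 44.5 kcal/mol, half over it; the middle eight tenths reach from 44.1 kcal/mol to 45.0 kcal/mol. With each member left out in turn, the median of the others misses its barrier by 0.3 kcal/mol on the mean and comes within two kcal/mol for 100% of them. For this reaction, left out of the count, the card says 44.5 kcal/mol. Computed for this reaction itself, the barrier is 44.9 kcal/mol. Against the card's middle eight tenths this barrier lies at the span's upper edge, within 0.1 kcal/mol of that end. At 0.4 kcal/mol too low, the estimate's miss is larger than the card's mean error of 0.3 kcal/mol. At the saddle point, the card has C7-N4 between 2.13 Å and 2.16 Å in eight of ten reactions and estimates 2.15 Å; calculated: 2.15 Å; the card has C7-C3 between 1.52 Å and 1.53 Å in eight of ten reactions and estimates 1.52 Å; calculated: 1.53 Å; the card has N4-O5 between 1.91 Å and 1.95 Å in eight of ten reactions and estimates 1.93 Å; calculated: 1.92 Å; the card has C6-O8 between 2.06 Å and 2.20 Å in eight of ten reactions and estimates 2.13 Å; calculated: 2.16 Å.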